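Note to self on this sulfone step. The forecaster had the drawn structures, the list of bonds that change, the level, the medium and the questions to answer. It had no number from the calculation: no distance, no energy, no bond order. So start where it started, with the drawing.

The step is `CO[C@H:2]1[CH:4]=[CH:9][CH2:1][S:5]1(=O)=O>>CO/[CH:2]=[CH:4]/[CH:9]=[CH2:1].O=[S:5]=O`. The reactant is a five-membered ring with sulfur in it. Going round it, the atoms are S5, C2, C4, C9 and C1. S5 carries two oxygens and sits between C2 and C1. C2 carries the methoxy group, C1 is a methylene, and C4 and C9 share the ring's double bond. Two bonds break, C2-S5 and C1-S5, and sulfur dioxide leaves. C2-C4 rises to a double bond, C9-C1 rises to a double bond, and C4-C9 drops to a single bond. What remains is the open chain of the diene with its methoxy group at one end.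

The forecaster pictured both carbon-sulfur bonds breaking in a single event as the pi system reorganised into the diene. It reasoned that the methoxy oxygen on C2 would ease the break at that carbon through lone-pair donation. It expected C2-S5 to be stretched further at the saddle point than C1-S5. The forecaster thought the bond to the unsubstituted methylene would be the shorter of the pair, though stretched as well. It guessed a distance for each of the two bonds on those grounds.

The forecaster pictured the diene as only partly formed at that point, with the sulfur dioxide still close by. It concluded that the transition state would be central.

The forecaster argued that two strong sigma bonds would have to stretch before the new pi bonds paid anything back. It expected the methoxy group to take some of the barrier away by weakening C2-S5. It guessed one value for the free-energy barrier from these two thoughts.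

Now the calculation, geometry first, starting values beside the stretched ones. The optimised ring has a C2-S5 distance of 1.90 Å at the reactant end of the path and a C1-S5 distance of 1.84 Å. The saddle point is characterised by a single imaginary frequency of 224i cm-1, and the path runs in one stage.

Take the bond at the methoxy carbon. The optimised structure has a C2-S5 distance of 2.45 Å at the transition state. The forecast of 2.50 Å for C2-S5 is 0.05 Å longer than the calculated value and counts as a hit.

Then the bond at the methylene carbon, where the calculation has a C1-S5 distance of 2.08 Å. The forecast of 2.25 Å for C1-S5 is 0.17 Å longer than the calculated value. C1-S5 at the transition state, 2.08 Å, is shorter than C2-S5, 2.45 Å.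

Next the mode itself: C2-S5 makes up 44% of the stretching of the two breaking bonds in the imaginary mode, and C1-S5 makes up 56% of the stretching of the two breaking bonds in the imaginary mode.

By bond order is meant the Wiberg bond order in the IAO basis, by charge the IAO charge, at B3LYP-D3(BJ)/def2-SVP. For the two bonds to sulfur, the structure has C2-S5 with a bond order of 0.27 at the transition state and C1-S5 with a bond order of 0.50. The bond order of C2-S5 at the transition state, 0.27, is smaller than that of C1-S5, 0.50. Along the carbon chain, the calculation has C2-C4 with a bond order of 1.27 at the transition state, C9-C1 with a bond order of 1.25 and C4-C9 with a bond order of 1.58.

How far have the bonds to sulfur come? C2-S5 stands at 60% of its change in bond order, and C1-S5 stands at 35% of its change in bond order. At the transition state, C1-S5 is less advanced than C2-S5. The two breaking bonds have made 47% of their change in bond order on average at the transition state. The blind forecast that the transition state would be central holds: the transition state is central.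

Then the atoms, each charge beside the same atom's starting charge. For sulfur the pair is 1.85 e on S5 at the reactant end of the path and 1.51 e on S5 at the transition state. The methoxy carbon has -0.08 e on C2 at the reactant end of the path and 0.06 e on C2 at the transition state. The methylene carbon has -0.44 e on C1 at the reactant end of the path and -0.39 e on C1 at the transition state.

Energies come last. What follows is free energy (harmonic, 1 atm) at ωB97M-V/def2-TZVP on geometries from B3LYP-D3(BJ)/def2-SVP in the gas phase wherever nothing else is named, with each barrier counted from the minimum at the reactant end of the path. The whole step comes with a 0.6 kcal/mol reaction energy in free energy (harmonic, 1 atm) between the minima at the two ends of the path at ωB97M-V/def2-TZVP//B3LYP-D3(BJ)/def2-SVP in the gas phase. For the climb, the calculation has a barrier of 22.5 kcal/mol in free energy (harmonic, 1 atm) above the minimum at the reactant end of the path at ωB97M-V/def2-TZVP//B3LYP-D3(BJ)/def2-SVP in the gas phase. The blind forecast of 30.0 kcal/mol for the barrier in free energy (harmonic, 1 atm) above the minimum at the reactant end of the path at ωB97M-V/def2-TZVP//B3LYP-D3(BJ)/def2-SVP in the gas phase lies 7.5 kcal/mol over the calculated value.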